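How high is the barrier of this step, and how much does that number depend on the level of theory?

The ring of atoms in which the bonds change comes from the two molecules of the reaction as drawn: `C/[CH:4]=[CH:8]/[CH:1]=[CH:3]/Cl.c1coc(C[CH:9]=[O:2])n1>>C[C@H:4]1[CH:8]=[CH:1][C@@H:3](Cl)[C@H:9](Cc2ncco2)[O:2]1`. As drawn, from left to right, this step is a hetero-Diels-Alder reaction of a diene with a heterodienophile. Read the labels along the chain of the first molecule: the methyl group stands on C4, the chlorine on C3, and C8 and C1 lie between them. In the second molecule, C9 is the aldehyde carbon and O2 is its oxygen. Two bonds form: C3-C9 forms and C4-O2 forms. Then C8-C4 drops to a single bond, C3-C1 drops to a single bond, C1-C8 rises to a double bond, and C9-O2 drops to a single bond. At the saddle point the reacting atoms C3, C1, C8, C4, O2 and C9 form a ring of six atoms, and the transition state is exo.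

That saddle point and the minima on both sides were optimised at B3LYP-D3(BJ)/def2-SVP in the gas phase; each other level in this answer is a single point on those geometries. Two things are open. How high is the barrier at the level of the geometries? And what number does each other level give for the same saddle point?

Energies are given in electronic energy at B3LYP-D3(BJ)/def2-SVP in the gas phase and a barrier is counted from the separated molecules, unless something else is named. The saddle point carries a 12.5 kcal/mol barrier in electronic energy above the separated molecules at B3LYP-D3(BJ)/def2-SVP in the gas phase. The reaction as a whole comes with a -29.6 kcal/mol reaction energy in electronic energy between the separate, relaxed molecules of the two sides at B3LYP-D3(BJ)/def2-SVP in the gas phase.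

Now the single points, one functional after another. The first of them gives a 23.3 kcal/mol barrier in electronic energy above the separated molecules at B3LYP/def2-SVP//B3LYP-D3(BJ)/def2-SVP in the gas phase. Going from B3LYP-D3(BJ)/def2-SVP to B3LYP/def2-SVP//B3LYP-D3(BJ)/def2-SVP, in electronic energy in the gas phase, raises the barrier, counted from the separated molecules, by 10.8 kcal/mol. For the reaction, the calculation finds a -20.5 kcal/mol reaction energy in electronic energy between the separate, relaxed molecules of the two sides at B3LYP/def2-SVP//B3LYP-D3(BJ)/def2-SVP in the gas phase.

Another functional with the same basis set is next, and it assigns the saddle point an 11.0 kcal/mol barrier in electronic energy above the separated molecules at PBE0-D3(BJ)/def2-SVP//B3LYP-D3(BJ)/def2-SVP in the gas phase. Going from B3LYP-D3(BJ)/def2-SVP to PBE0-D3(BJ)/def2-SVP//B3LYP-D3(BJ)/def2-SVP, in electronic energy in the gas phase, lowers the barrier, counted from the separated molecules, by 1.5 kcal/mol. The reaction comes with a -37.0 kcal/mol reaction energy in electronic energy between the separate, relaxed molecules of the two sides at PBE0-D3(BJ)/def2-SVP//B3LYP-D3(BJ)/def2-SVP in the gas phase.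

One level remains, and its name shows another functional and another basis set. For the saddle point it gives a 19.2 kcal/mol barrier in electronic energy above the separated molecules at ωB97M-V/def2-TZVP//B3LYP-D3(BJ)/def2-SVP in the gas phase. The reaction comes out with a -30.4 kcal/mol reaction energy in electronic energy between the separate, relaxed molecules of the two sides at ωB97M-V/def2-TZVP//B3LYP-D3(BJ)/def2-SVP in the gas phase. Going from B3LYP-D3(BJ)/def2-SVP to ωB97M-V/def2-TZVP//B3LYP-D3(BJ)/def2-SVP, in electronic energy in the gas phase, raises the barrier, counted from the separated molecules, by 6.7 kcal/mol.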